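The reaction as drawn is `c1csc(/[CH:7]=[CH:8]/[CH:2]=[CH2:3])c1.C[C:1]#[C:4]C#N>>C[C:1]1=[C:4](C#N)[CH2:3][CH:2]=[CH:8][C@@H:7]1c1cccs1`. A thiophene ring, attached through a carbon next to its sulfur, sits on C7, while C3 is a terminal methylene carbon with no substituent; on the alkyne, a methyl group sits on C1 and a cyano group on C4. As drawn, from left to right, this step is a Diels-Alder reaction with an alkyne as the dienophile. The diene `[CH2:3]=[CH:2]/[CH:8]=[CH:7]/c1cccs1` is an open chain of four carbons in the sequence C3, C2, C8, C7, and the alkyne `C[C:1]#[C:4]C#N` supplies the two carbons C1 and C4. The product `C[C:1]1=[C:4](C#N)[CH2:3][CH:2]=[CH:8][C@@H:7]1c1cccs1` is a cyclohexadiene, a six-membered carbocycle running C1, C4, C3, C2, C8, C7. Two bonds are new on the product side: C3-C4 forms and C7-C1 forms, each joining an end of the diene to one alkyne carbon. No bond breaks as drawn. C3-C2 drops to a single bond, and C8-C7 drops to a single bond. C2-C8 rises to a double bond. C4-C1 drops from a triple to a double bond. C7 carries one hydrogen in the product and is a stereocentre, drawn with a single configuration; C3 is now a ring methylene carbon. Electronic energies in the gas phase are used throughout; both levels are run on one set of geometries, from B3LYP-D3(BJ)/def2-SVP; a reaction energy is the difference between the separate, relaxed molecules of the two sides. This step's reaction energy reads -55.1 kcal/mol at M06-2X/def2-TZVP and -60.1 kcal/mol at ωB97M-V/def2-TZVP; that is a shift of -5.0 kcal/mol. Among the 393 steps counted for this class, the shift has a median of -3.6 kcal/mol, eight of ten from -4.7 kcal/mol to -2.4 kcal/mol; this step, one of those counted, lies under that span. With a further step of this class in hand, the estimate of the reaction energy at ωB97M-V/def2-TZVP is the value at M06-2X/def2-TZVP less 3.6 kcal/mol, usually to within 1.2 kcal/mol, that span's farthest reach from its median; the margin tells how well the one level can stand in for the other in this class, not how accurate either is. For this step the rule yields -55.1 kcal/mol less 3.6 kcal/mol, that is -58.7 kcal/mol; at ωB97M-V/def2-TZVP the calculation gives -60.1 kcal/mol, a gap of 1.4 kcal/mol, outside the margin; taken over unchanged, the value at M06-2X/def2-TZVP would lie 5.0 kcal/mol from the one at ωB97M-V/def2-TZVP.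

How often such an estimate holds was counted on some computed cases of the class; for further cases it may hold less often.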